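In `Clc1ccc([C:1]#[N+:3][S-:2])cc1.C[C:7](C=O)=[CH2:5]>>C[C@@:7]1(C=O)[S:2][N:3]=[C:1](c2ccc(Cl)cc2)[CH2:5]1` the bonds to be made are C1-C5 and S2-C7. As drawn, from left to right, this step is a 1,3-dipolar cycloaddition of a nitrile sulfide to an alkene.

The nitrile sulfide `[S-:2][N+:3]#[C:1]c1ccc(Cl)cc1` has a chain of three reacting atoms, C1, N3 and S2. C1 is triply bonded to N3, N3 bears the formal positive charge, and S2, bonded to N3 alone, bears the formal negative charge. On its other side C1 carries a phenyl ring with a chlorine atom para to the point of attachment. The alkene `[CH2:5]=[C:7](C)C=O` is methacrolein. Its double bond joins C5, a methylene end with two hydrogens, to C7, which carries a methyl group and a formyl group and has no hydrogen.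

The new bond C1-C5 links the nitrile carbon to the methylene end of the alkene. The new bond S2-C7 links the sulfur to the substituted alkene carbon. No bond disappears altogether: C1-N3, triple on the left, is double on the right, and C5-C7 drops to a single bond. Every atom of both reactants stands in the one product, `C[C@:7]1(C=O)[CH2:5][C:1](c2ccc(Cl)cc2)=[N:3][S:2]1`, whose five-membered ring consists of C1, N3, S2, C7 and C5. This neutral molecule has no formal charges. C5 is now a methylene group between C1 and C7. C7 is a stereocentre bearing methyl, formyl, S2 and C5, and it is drawn with one defined configuration.

Reaction energies are differences between the separate, relaxed molecules of the two sides; the two levels differ in how the energy is computed, not in the structures: the geometries are those of B3LYP-D3(BJ)/def2-SVP; all energies are electronic energies in the gas phase. For this step the calculation gives a reaction energy of -41.7 kcal/mol at B3LYP-D3(BJ)/def2-SVP and of -49.7 kcal/mol at ωB97M-V/def2-TZVP: the reaction energy shifts by -8.0 kcal/mol. For this class (792 counted steps), the median shift is -7.6 kcal/mol and eight of ten fall between -9.4 kcal/mol and -6.3 kcal/mol; among those counted, this step lies inside that span. For a further step in this class, the class's rule gives that step's reaction energy at ωB97M-V/def2-TZVP as the one at B3LYP-D3(BJ)/def2-SVP less 7.6 kcal/mol, usually to within 1.8 kcal/mol, that span's farthest reach from its median; what the margin covers is the shift's spread among the counted steps, not the error of either level. For this step the rule yields -41.7 kcal/mol less 7.6 kcal/mol, that is -49.3 kcal/mol, where ωB97M-V/def2-TZVP gives -49.7 kcal/mol; the two values lie 0.4 kcal/mol apart, inside the margin.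

How often such an estimate holds was counted on some computed cases of the class; for further cases it may hold less often.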